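The phosphorus ligand on the metal and the five-membered sulfur ring with its carbonyl groups stay the same on both sides of the step. The step is `[CuH:1]<-1<-2(<-[P](C(C)C)(CC[P]1(C(C)C)C(C)C)C(C)C)<-[CH:2](=[CH2:3]2)C[C@]1(C(S[C@H](C)C1=O)=O)C>>[Cu:1]<-1([CH2:3][CH2:2]C[C@@]2(C([C@H](SC2=O)C)=O)C)<-[P](C(C)C)(C(C)C)CC[P]1(C(C)C)C(C)C`. At the start Cu1 carries bis(diisopropylphosphino)ethane. Its phosphorus atoms and their two-carbon bridge form a five-membered chelate ring with the metal. Copper also carries H1 and holds the alkene C2-C3 side-on. A methylene group on C2 leads to a ring carbon that also bears a methyl group, and the ring contains a sulfur atom between a carbonyl carbon and a methyl-bearing carbon. The step is an insertion of an alkene into a copper-hydrogen bond that leaves copper on the end carbon. The moving atoms are H1, C2 and C3. By the drawing, C2-H1 forms while Cu1-H1 and Cu1-C2 break. In the final drawing, C3 is a methylene carbon on Cu1, and the chain runs from it through C2 to the ring. OrbMol v2 (a neural network potential) supplied energies and structures; the potential was trained to reproduce ωB97M-V/def2-TZVPD, and geometries and energies carry a correction from a small network, which learned at that level from related steps but from none that leave copper on the end carbon. Which way round does the alkene add? The drawing fixed the direction of addition, the calculation did not find it, and the direction that puts Cu1 on C2 is not told here. Does another part of the molecule take up the hydride? No other reactive group of the molecule was examined. What of the steps around this one? The other steps of the cycle were left out. Which spin state applies? The complex was computed as a singlet at all three points. The shape at the three points begins with the alkene. C2-C3 is 1.36 Å in the reactant form and 1.42 Å at the saddle. At the metal, Cu1-H1 is 1.59 Å in the reactant form and 1.63 Å at the saddle, and Cu1-C2 moves from 2.15 Å in the reactant form to 2.10 Å at the saddle point. C2-H1 measures 1.62 Å at the saddle point. Bond lengths at the end are not given, as too few were checked. The measure is gas-phase electronic energy, from the starting form. The path crosses a saddle point 11.6 kcal/mol above the start. The barrier is that of one initial conformer. Counted from the start, the final form is 13.4 kcal/mol lower, and the profile gives 25.0 kcal/mol for the reverse step. Zero-point energy is missing from the electronic energies, and a hydrogen moves in this step.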